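Student: How close can somebody come to the barrier and the transition state geometry of this step from the drawn structures alone?

Let us begin with what the forecaster had in front of it. It saw the reactant `N[C:8](N)=[N:5][C:7](=O)[NH:6]O` and the product `N[C:8](N)([N:5]=[C:7]=O)[NH:6]O`, the list of bonds that change, the method and the medium. It saw no energy, no length and no bond order. From the drawings anyone can read the outline. N6, the nitrogen that carries the hydroxyl group, is attached to the carbonyl carbon C7 in the reactant and to C8 in the product. N6-C8 forms and N6-C7 breaks. N5 links the two carbons throughout, and the reacting atoms N6, C7, N5 and C8 form a ring of four atoms at the transition state. In the drawing C8-N5 drops to a single bond and C7-N5 rises to a double bond, which leaves an isocyanate group hanging on a carbon that bears four nitrogen atoms.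

Now the reasoning. The forecaster argued that the reactant is held together by delocalisation running from the two amino groups on C8 through N5 to the carbonyl group, and it reasoned that N6 feeds into the same carbonyl group in the manner of an amide. It expected all of this to be given up in the product, and it thought that the new isocyanate group would not pay for the loss. The forecaster judged the ring of four atoms to give the migrating nitrogen poor orbital alignment. It also assumed that the two amino groups would make C8 a poor acceptor for the incoming nitrogen. The forecaster concluded that the climb should be high. Since it pictured the step as costing energy overall, it expected a transition state shifted toward the product. The new bond to C8 should then be the shorter of the two, and the bond to C7 was expected to be considerably stretched.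

Next comes the calculation, geometry first. The optimised saddle point has N6-C8 measuring 1.82 Å at the transition state, on the way to N6-C8 measuring 1.47 Å at the product end of the path. On this forming bond, the blind forecast of 1.85 Å for N6-C8 at the transition state was 0.03 Å too long, which counts as a hit. The bond that is given up starts with N6-C7 measuring 1.42 Å at the reactant end of the path, and the saddle point has N6-C7 measuring 1.59 Å at the transition state. The forecast of 1.95 Å for N6-C7 was 0.36 Å too long.

How far each bond has come is a question for bond orders, and here bond orders are Wiberg bond orders in the IAO basis and charges are IAO charges, at B3LYP-D3(BJ)/def2-SVP. The computed structure shows an N6-C8 bond order of 0.52 at the transition state and an N6-C7 bond order of 0.73. Put as progress, N6-C8 stands at 54% of its change in bond order, while N6-C7 stands at 29% of its change in bond order. For the pair, on average the two forming and breaking bonds stand at 42% of their change in bond order. Regarding where the saddle point lies along the path, the blind forecast that the transition state would be late does not hold: this is a central transition state.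

That leaves the height. A word on convention: energies are given in electronic energy at ωB97M-V/def2-TZVP//B3LYP-D3(BJ)/def2-SVP in the gas phase, unless something else is named, and a barrier is counted from the minimum at the reactant end of the path. The two ends of the path are separated by a reaction energy in electronic energy between the minima at the two ends of the path at ωB97M-V/def2-TZVP//B3LYP-D3(BJ)/def2-SVP in the gas phase that comes to 13.6 kcal/mol. For the climb itself the calculation finds a barrier in electronic energy above the minimum at the reactant end of the path at ωB97M-V/def2-TZVP//B3LYP-D3(BJ)/def2-SVP in the gas phase that comes to 34.4 kcal/mol. Set against that figure, the blind forecast of 48.0 kcal/mol for the barrier in electronic energy above the minimum at the reactant end of the path at ωB97M-V/def2-TZVP//B3LYP-D3(BJ)/def2-SVP in the gas phase was 13.6 kcal/mol too high.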